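How does this ring lose its two hydrogens, and how high is the climb on the way?

Let us start with the drawing: `C[C:3]1=[C:2](C2CCCC2)[CH2:7]O[CH2:6]1>>C[c:3]1[c:2](C2CCCC2)[cH:7]o[cH:6]1.[H][H]`. C3 carries a methyl group and C2 carries a cyclopentyl group, and these two carbons share the ring double bond. C6 stands next to C3, C7 stands next to C2, and the ring oxygen links C6 and C7. Each of these two methylene carbons therefore has the oxygen on one side and a substituted ring carbon on the other. H6 sits on C6 and H7 sits on C7. In the step as drawn, H7-C7 and C6-H6 break and H7-H6 forms.

The step drawn here, read from left to right, is a loss of dihydrogen from a five-membered ring (a 1,4-elimination across the ring).

From these structures one would expect the two hydrogens to leave in a single cyclic motion. The forecaster expected a high barrier, because the two hydrogens would have to reach bonding contact while both carbon-hydrogen bonds were still largely intact. The forecaster reasoned that the methyl and cyclopentyl groups would be too mild to set the two breaking bonds apart, so the two should lengthen together. It judged that the transition state would sit roughly midway between the two ends, and it expected the path to run in a single stage through one saddle.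

Now let us walk along the path itself. Keep one convention in mind: energies are given in electronic energy at B3LYP-D3(BJ)/def2-SVP in the gas phase, unless something else is named, and a barrier is counted from the minimum at the reactant end of the path. Keep a second one in mind as well: bond orders are Wiberg bond orders in the IAO basis.

Watch H7-H6, H7-C7 and C6-H6 as we go. 2% into the stretch of the path in which the bonds change, the electronic energy at B3LYP-D3(BJ)/def2-SVP in the gas phase stands at 22.4 kcal/mol above the minimum at the reactant end of the path; H7-H6 is 1.66 Å long (bond order 0.04), H7-C7 is 1.17 Å long (0.87), C6-H6 is 1.17 Å long (0.87).

Where on this stretch does the transition state stand? The transition state lies at 37% of the stretch of the path in which the bonds change. The blind forecast that the transition state would be central holds: judged by how far the bond changes have come at the transition state, 48% on average (under 40% early, over 60% late), the transition state is central; the per cent of the stretch says where it lies on the way, which is another measure.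

The climb to this saddle comes to a barrier of 54.8 kcal/mol in electronic energy above the minimum at the reactant end of the path at ωB97M-V/def2-TZVP//B3LYP-D3(BJ)/def2-SVP in the gas phase. The same saddle has a barrier of 51.8 kcal/mol in electronic energy above the minimum at the reactant end of the path at B3LYP-D3(BJ)/def2-SVP in the gas phase. The blind forecast of 43.0 kcal/mol for the barrier in electronic energy above the minimum at the reactant end of the path at B3LYP-D3(BJ)/def2-SVP in the gas phase lies 8.8 kcal/mol under the calculated value.

Now compare the two bonds to carbon at that saddle: at the transition state, C6-H6 and H7-C7 are about equally far along.

And over the whole path, do C6-H6 and H7-C7 go one after the other or as a pair? The blind forecast that the two bonds would change together along the path holds: along the path C6-H6 and H7-C7 change together. As for the shape of the path, the forecast that the path would run in one stage holds: along the path the bonds change in one stage.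

Look once more at the same three bonds, H7-H6, H7-C7 and C6-H6, further along. 95% into the stretch of the path in which the bonds change, the electronic energy at B3LYP-D3(BJ)/def2-SVP in the gas phase stands at 26.2 kcal/mol above the minimum at the reactant end of the path; H7-H6 is 0.77 Å long (bond order 0.93), H7-C7 is 2.11 Å long (0.05), C6-H6 is 2.11 Å long (0.05). At 95% of that stretch the path is not yet at its end: the energy there lies 13.4 kcal/mol above the minimum at the product end of the path. The step has a reaction energy of 12.8 kcal/mol in electronic energy between the minima at the two ends of the path at B3LYP-D3(BJ)/def2-SVP in the gas phase.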